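Note to self, one ring closure to keep on file. Reading the groups off the drawing of `C[C:8](/[CH:4]=[N:1]/O)=[CH:6]\N>>C[C:8]1=[CH:4][N:1](O)[CH:6]1N`: C8 carries a methyl group and stands between C4 and C6, C6 carries an amino group and one hydrogen, C4 carries one hydrogen, and N1 carries a hydroxyl group. A carbon-nitrogen bond forms, a carbon-carbon single bond becomes a double bond, a carbon-carbon double bond becomes a single bond and a carbon-nitrogen double bond becomes a single bond: this pattern the step shares with the other members of its class, steps that start from one molecule, all from a public data set, all recomputed at one level. Of a structure only the changing bonds, and which of them have an atom in common, decide on membership; 9 non-hydrogen atoms is the largest member's size. The reactant is an open-chain oxime with no ring: its two double bonds, C4-N1 and C8-C6, stand on either side of the single bond C8-C4. The four atoms N1, C4, C8 and C6 make a chain, with the hydroxyl group on one end atom and the amino group on the other. Those two end atoms join: C6-N1 forms. C8-C6 drops to a single bond, C8-C4 rises to a double bond, and C4-N1 drops to a single bond. At the saddle point the reacting atoms form a ring of four atoms. The product holds a four-membered ring: N1 now bears the hydroxyl group and the two ring carbons C4 and C6, C6 is a saturated carbon bearing the amino group, one hydrogen, N1 and C8, and C4 and C8 are the alkene carbons of the ring. The two barriers told here count from the minimum at the reactant end of the path; in this class one molecule passes through the saddle point; all at B3LYP-D3(BJ)/def2-SVP in the gas phase, the geometries and harmonic frequencies too. The zero-point energy is the vibrational energy left at absolute zero; the saddle point's share less the starting point's is added to the electronic barrier. The electronic barrier of this step, 33.9 kcal/mol, becomes 33.5 kcal/mol with zero-point energy: the correction amounts to -0.4 kcal/mol. Among 212 steps of this class the correction runs from -2.0 kcal/mol to -0.8 kcal/mol in four cases of five, with -1.3 kcal/mol as its median; the step told here lies over that range. With only the electronic barrier of a further step in hand: take off 1.3 kcal/mol, keep 0.7 kcal/mol as margin; at least four of five counted steps lay inside. Checked on this step itself: 32.6 kcal/mol from the rule, 33.5 kcal/mol from the calculation, a distance of 0.9 kcal/mol, outside the margin.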